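`[H]/N=[CH:8]/[O:9]/[CH:6]=[CH:7]\C`

Start with a ring of four atoms, the reacting atoms C6, C7, C8 and O9 at the saddle point of this step: `[H]/N=[CH:8]/[O:9]/[CH:6]=[CH:7]\C>>[H]/N=[CH:8]/[CH:7](C)[CH:6]=[O:9]`. In this step, as in every member of its class, a carbon-carbon bond forms, a carbon-oxygen bond breaks, a carbon-oxygen single bond becomes a double bond and a carbon-carbon double bond becomes a single bond; the members are steps that start from one molecule, all from a public data set and recomputed here. The class takes in which changing bonds share an atom and leaves out all else in a structure; in size the members go up to 10 non-hydrogen atoms. What do you see at these atoms in the reactant? C8 is an imine carbon: it bears one hydrogen, a double bond to a nitrogen that has its own hydrogen, and a single bond to O9. O9 links C8 to C6, and C6 bears one hydrogen and a double bond to C7. C7 bears one hydrogen and a methyl group, and the drawing places that methyl group and O9 on the same side of the C6-C7 double bond. You are looking at an open chain with no formal charge anywhere. Which bonds change between the labelled atoms? C8-C7 forms and C8-O9 breaks. C6-O9 rises to a double bond, and C6-C7 drops to a single bond. And what is new in the product? You now find an aldehyde group, made up of C6, its hydrogen and O9. C7 is now a saturated carbon that bears one hydrogen, the methyl group, the aldehyde carbon C6 and the imine carbon C8. B3LYP-D3(BJ)/def2-SVP for energies, geometries and harmonic frequencies alike, an ideal gas at 298.15 K and 1 atm; in this class one molecule passes through the saddle point, and barriers count from the minimum at the reactant end of the path. Zero-point energy, thermal enthalpy and entropy all change on the way up; the first two changes, and minus the temperature times the third, make the electronic barrier a free energy of activation. A correction of -2.2 kcal/mol leads from this step's barrier of 71.4 kcal/mol in electronic energy to 69.2 kcal/mol in free energy. In the 79 steps counted for this class the median correction is -1.8 kcal/mol, four in five from -3.5 kcal/mol to -0.3 kcal/mol; this step's correction lies inside that range. With 1.8 kcal/mol taken off, the electronic barrier met the barrier in free energy within 1.7 kcal/mol in at least four of five counted steps; the same serves for a further step of the class. What the median correction gives here, 69.6 kcal/mol, misses the computed 69.2 kcal/mol by 0.4 kcal/mol: inside the margin.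

How often such an estimate holds was counted on some computed cases of the class; for further cases it may hold less often.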